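The azide `CS(=O)(=O)[N:5]=[N+:9]=[N-:3]` carries a methanesulfonyl group on N5; N9 stands in the middle of the nitrogen chain and N3 at its other end. In the alkyne `c1coc(C[C:4]#[CH:1])n1`, C1 is the terminal carbon with its hydrogen, and C4 bears a methylene group that links it to the oxazole ring. The product as drawn is `CS(=O)(=O)[n:5]1[n:9][n:3][c:4](Cc2ncco2)[cH:1]1`. The methanesulfonyl group stays on N5 and the methylene group stays on C4. Two bonds form, N5-C1 and N3-C4, and the product holds a new ring of five atoms.

As drawn, from left to right, this step is a 1,3-dipolar cycloaddition of an azide to an alkyne.

The saddle point of this step and the minima on both sides were optimised at B3LYP-D3(BJ)/def2-SVP; every other level here is a single point on those geometries. The setting, unless another is named: electronic energy, B3LYP-D3(BJ)/def2-SVP, the gas phase, with a barrier measured from the separated molecules.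

What does each change of level do to the barrier of this one saddle point? And what barrier then stands at each level?

The shifts settle the first question, counted from the geometry's own level. To begin, going from B3LYP-D3(BJ)/def2-SVP to PBE0-D3(BJ)/def2-SVP//B3LYP-D3(BJ)/def2-SVP, in electronic energy in the gas phase, moves the barrier, counted from the separated molecules, by 0.1 kcal/mol: the two values count as about the same. Next, going from B3LYP-D3(BJ)/def2-SVP to M06-2X/6-31G(d)//B3LYP-D3(BJ)/def2-SVP, in electronic energy in the gas phase, raises the barrier, counted from the separated molecules, by 3.9 kcal/mol.

Three levels remain, one functional on three basis sets. For the first of them, going from B3LYP-D3(BJ)/def2-SVP to ωB97X-D/def2-SVP//B3LYP-D3(BJ)/def2-SVP, in electronic energy in the gas phase, raises the barrier, counted from the separated molecules, by 4.4 kcal/mol. For the second, going from B3LYP-D3(BJ)/def2-SVP to ωB97X-D/6-311+G(d,p)//B3LYP-D3(BJ)/def2-SVP, in electronic energy in the gas phase, raises the barrier, counted from the separated molecules, by 5.3 kcal/mol. For the third, going from B3LYP-D3(BJ)/def2-SVP to ωB97X-D/def2-TZVP//B3LYP-D3(BJ)/def2-SVP, in electronic energy in the gas phase, raises the barrier, counted from the separated molecules, by 8.3 kcal/mol.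

Now the barriers themselves, in the same order. The saddle point carries a 13.5 kcal/mol barrier above the separated molecules, in electronic energy at B3LYP-D3(BJ)/def2-SVP in the gas phase. The next entry is a 13.6 kcal/mol barrier above the separated molecules, in electronic energy at PBE0-D3(BJ)/def2-SVP//B3LYP-D3(BJ)/def2-SVP in the gas phase. Then comes a 17.4 kcal/mol barrier above the separated molecules, in electronic energy at M06-2X/6-31G(d)//B3LYP-D3(BJ)/def2-SVP in the gas phase. The one functional on three basis sets gives a 17.9 kcal/mol barrier above the separated molecules, in electronic energy at ωB97X-D/def2-SVP//B3LYP-D3(BJ)/def2-SVP in the gas phase, then an 18.8 kcal/mol barrier above the separated molecules, in electronic energy at ωB97X-D/6-311+G(d,p)//B3LYP-D3(BJ)/def2-SVP in the gas phase. Its final entry is a 21.8 kcal/mol barrier above the separated molecules, in electronic energy at ωB97X-D/def2-TZVP//B3LYP-D3(BJ)/def2-SVP in the gas phase.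

What does the drawn product come to, set against the two reactants, at these same levels? The calculation arrives at a -71.1 kcal/mol reaction energy between the separate, relaxed molecules of the two sides, in electronic energy at B3LYP-D3(BJ)/def2-SVP in the gas phase. The next entry is a -80.3 kcal/mol reaction energy between the separate, relaxed molecules of the two sides, in electronic energy at PBE0-D3(BJ)/def2-SVP//B3LYP-D3(BJ)/def2-SVP in the gas phase. Then comes a -74.7 kcal/mol reaction energy between the separate, relaxed molecules of the two sides, in electronic energy at M06-2X/6-31G(d)//B3LYP-D3(BJ)/def2-SVP in the gas phase. The one functional on three basis sets gives a -77.5 kcal/mol reaction energy between the separate, relaxed molecules of the two sides, in electronic energy at ωB97X-D/def2-SVP//B3LYP-D3(BJ)/def2-SVP in the gas phase, then a -71.0 kcal/mol reaction energy between the separate, relaxed molecules of the two sides, in electronic energy at ωB97X-D/6-311+G(d,p)//B3LYP-D3(BJ)/def2-SVP in the gas phase. Its final entry is a -67.8 kcal/mol reaction energy between the separate, relaxed molecules of the two sides, in electronic energy at ωB97X-D/def2-TZVP//B3LYP-D3(BJ)/def2-SVP in the gas phase.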